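Start with what sits on the reacting atoms. The first partner, `[CH:5]#[N+:1][CH2-:6]`, is a chain of three heavy atoms: C5 carries one hydrogen and is drawn with a triple bond to N1, N1 carries the formal positive charge, and C6 is a methylene end with the formal negative charge. The second partner, `C[C:8]#[C:2]COC`, is an internal alkyne. Its two triply bonded carbons carry different groups: C8 bears a methyl group, while C2 bears a methylene group that leads on to a methoxy group. With labels the whole change reads `[CH:5]#[N+:1][CH2-:6].COC[C:2]#[C:8]C>>COC[C:2]1=[C:8](C)[CH:5]=[N:1][CH2:6]1`.

The product `COC[C:2]1=[C:8](C)[CH:5]=[N:1][CH2:6]1` is a ring of five atoms. To make it, two new bonds are needed. C5-C8 forms between the carbon with one hydrogen and the alkyne carbon with the methyl group. C6-C2 forms between the methylene end and the alkyne carbon with the ether side chain. In the drawn structures, C8-C2 drops to a double bond, and the ring nitrogen ends up with a double bond to C5 and a single bond to C6.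

That leaves a few things open for somebody who wants to picture the event. Where on the way does the top of the hill lie? How long are the two new bonds there, and how high is the hill? Does the change of the bonds come in one go or in separate episodes?

Two conventions are needed for this. In what comes next, by bond order is meant the Wiberg bond order in the IAO basis. As for energies, barriers are counted from the complex of the two partners; unless something else is named they are given in electronic energy, in the gas phase, at B3LYP-D3(BJ)/def2-SVP.

Take the course of the path as a whole to begin with: along the path the bonds change in one stage. As for the location of the top, the transition state comes at 27% of the stretch of the path in which the bonds change, and judged by how far the bond changes have come, the transition state is early.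

At that spot the things to look at are the two gaps between the partners, one at each end of the three-atom chain. The calculation finds that at 27% of the stretch of the path in which the bonds change the electronic energy at B3LYP-D3(BJ)/def2-SVP in the gas phase is 12.4 kcal/mol above the complex of the two partners, with C5-C8 at 2.43 Å (bond order 0.22), C6-C2 at 2.47 Å (0.20). On the balance between the two ends, at the transition state, C6-C2 and C5-C8 are about equally far along.

The height of this hill is what decides whether the two partners can join at all. The geometry's own method gives a barrier of 12.4 kcal/mol in electronic energy above the complex of the two partners at B3LYP-D3(BJ)/def2-SVP in the gas phase. A single-point energy on the same structures yields a barrier of 13.7 kcal/mol in electronic energy above the complex of the two partners at ωB97M-V/def2-TZVP//B3LYP-D3(BJ)/def2-SVP in the gas phase.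

Beyond the top, the same two distances are worth following to the product end, where the ring is closed and the question is how much energy has been set free. Close to the end of the path, at 98% of the stretch of the path in which the bonds change the electronic energy at B3LYP-D3(BJ)/def2-SVP in the gas phase is 66.6 kcal/mol below the complex of the two partners, with C5-C8 at 1.56 Å (bond order 1.03), C6-C2 at 1.65 Å (0.95).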